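`O=[N+]([O-])c1cc[c:9]([C:1](=[O:5])[N-:4][Cl:7])cc1`

You ask: how high is the barrier for this step, and what does "the barrier" mean here?

Start with what is drawn. The carbonyl carbon C1 carries the oxygen O5, the ring carbon C9 and the nitrogen N4. N4 bears the negative charge and the chlorine Cl7. A nitro group sits on the ring, para to C9. Here is the whole step: `O=[N+]([O-])c1cc[c:9]([C:1](=[O:5])[N-:4][Cl:7])cc1>>O=[N+]([O-])c1cc[c:9]([N:4]=[C:1]=[O:5])cc1.[Cl-:7]`. Comparing the two sides, C9-N4 forms, C9-C1 breaks and N4-Cl7 breaks, while C1-N4 rises to a double bond. Chlorine leaves as chloride.

The step drawn here, read from left to right, is a Hofmann rearrangement of an N-haloamide anion to an isocyanate and a halide ion.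

The forecaster pictured a single transition state for the coupled migration of C9 and loss of chloride. It reasoned that the ring would have to supply electron density to N4 as chloride leaves. The forecaster argued that the nitro group would make the ring a reluctant migrator. It reasoned that the same group would spread the charge on N4 in the reactant and increase the barrier further, though it was mistaken about the spreading: that charge is shared with O5 and cannot delocalize into the nitro group, which stabilizes it inductively instead. Chloride should still leave readily with solvent helping it depart. The forecaster expected the products to lie beneath the reactant. It reasoned that the cumulated isocyanate unit and a free chloride ion stabilized by the continuum would drive the step. It expected the nitro group to trim that energy release.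

One convention comes before any energy: what follows is electronic energy at ωB97M-V/def2-TZVP on geometries from B3LYP-D3(BJ)/ma-def2-SVP (with p functions on hydrogen) in a conductor-like polarizable continuum model of water wherever nothing else is named, with each barrier counted from the reactant at its lowest located minimum; the geometries were optimised in that medium too. For the saddle point, the calculation finds a barrier of 24.5 kcal/mol in electronic energy above the reactant at its lowest located minimum at ωB97M-V/def2-TZVP//B3LYP-D3(BJ)/ma-def2-SVP (with p functions on hydrogen) in a conductor-like polarizable continuum model of water. The blind forecast of 24.0 kcal/mol for the barrier in electronic energy above the reactant at its lowest located minimum at ωB97M-V/def2-TZVP//B3LYP-D3(BJ)/ma-def2-SVP (with p functions on hydrogen) in a conductor-like polarizable continuum model of water was 0.5 kcal/mol too low, which counts as a hit.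

That is one number for the saddle point, and other kinds of energy give others. Zero-point energy comes next, and with it the step has a barrier of 22.5 kcal/mol in electronic energy with zero-point energy above the reactant at its lowest located minimum at ωB97M-V/def2-TZVP//B3LYP-D3(BJ)/ma-def2-SVP (with p functions on hydrogen) in a conductor-like polarizable continuum model of water. Enthalpy gives a barrier of 22.9 kcal/mol in enthalpy above the reactant at its lowest located minimum at ωB97M-V/def2-TZVP//B3LYP-D3(BJ)/ma-def2-SVP (with p functions on hydrogen) in a conductor-like polarizable continuum model of water.

The free energy of activation is the free-energy difference between the saddle point and the reactant, and it is the quantity that enters the rate constant. The harmonic treatment yields a barrier of 21.9 kcal/mol in free energy (harmonic, 1 atm) above the reactant at its lowest located minimum at ωB97M-V/def2-TZVP//B3LYP-D3(BJ)/ma-def2-SVP (with p functions on hydrogen) in a conductor-like polarizable continuum model of water. Seen as a shift, going from electronic energy to free energy (harmonic, 1 atm) at B3LYP-D3(BJ)/ma-def2-SVP (with p functions on hydrogen) in a conductor-like polarizable continuum model of water lowers the barrier, counted from the reactant at its lowest located minimum, by 2.6 kcal/mol. Treating the low modes after Grimme yields a barrier of 22.0 kcal/mol in free energy (low modes after Grimme, 1 atm) above the reactant at its lowest located minimum at ωB97M-V/def2-TZVP//B3LYP-D3(BJ)/ma-def2-SVP (with p functions on hydrogen) in a conductor-like polarizable continuum model of water. The other standard state comes next. In the harmonic treatment it gives a barrier of 21.9 kcal/mol in free energy (harmonic, 1 M) above the reactant at its lowest located minimum at ωB97M-V/def2-TZVP//B3LYP-D3(BJ)/ma-def2-SVP (with p functions on hydrogen) in a conductor-like polarizable continuum model of water. With the Grimme treatment it gives a barrier of 22.0 kcal/mol in free energy (low modes after Grimme, 1 M) above the reactant at its lowest located minimum at ωB97M-V/def2-TZVP//B3LYP-D3(BJ)/ma-def2-SVP (with p functions on hydrogen) in a conductor-like polarizable continuum model of water.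

Where does the count start? The minimum at the reactant end of the path is a starting point of its own, and from it the step has a barrier of 24.5 kcal/mol in electronic energy above the minimum at the reactant end of the path at ωB97M-V/def2-TZVP//B3LYP-D3(BJ)/ma-def2-SVP (with p functions on hydrogen) in a conductor-like polarizable continuum model of water.

Now to where the step leads. The path ends with a reaction energy of -37.5 kcal/mol in electronic energy between the minima at the two ends of the path at ωB97M-V/def2-TZVP//B3LYP-D3(BJ)/ma-def2-SVP (with p functions on hydrogen) in a conductor-like polarizable continuum model of water. The step also carries a reaction energy of -45.8 kcal/mol in electronic energy between the minima at the two ends of the path at B3LYP-D3(BJ)/ma-def2-SVP (with p functions on hydrogen) in a conductor-like polarizable continuum model of water. The two sides show a reaction energy of -34.3 kcal/mol in electronic energy between the separate, relaxed molecules of the two sides at ωB97M-V/def2-TZVP//B3LYP-D3(BJ)/ma-def2-SVP (with p functions on hydrogen) in a conductor-like polarizable continuum model of water. The blind forecast of -35.0 kcal/mol for the reaction energy in electronic energy between the separate, relaxed molecules of the two sides at ωB97M-V/def2-TZVP//B3LYP-D3(BJ)/ma-def2-SVP (with p functions on hydrogen) in a conductor-like polarizable continuum model of water was 0.7 kcal/mol too low, which counts as a hit.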